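`CC(C)/[C:2](C)=[S+:3]/[O-:1].COC(=O)[CH:7]=[CH2:8]`

The ring of atoms in which the bonds change is a ring of five at the saddle point: C2, S3, O1, C7 and C8. The reaction as drawn holds all five: `CC(C)/[C:2](C)=[S+:3]/[O-:1].COC(=O)[CH:7]=[CH2:8]>>COC(=O)[C@@H:7]1[O:1][S:3][C@@:2](C)(C(C)C)[CH2:8]1`.

As drawn, from left to right, this step is a 1,3-dipolar cycloaddition of a sulfine (a thiocarbonyl oxide) to an alkene.

What are the two molecules? The sulfine `C/[C:2](=[S+:3]\[O-:1])C(C)C` has a central sulfur, S3, with C2 on one side and O1 on the other. C2 and S3 are joined by a double bond, S3 and O1 by a single bond. S3 carries the formal positive charge and O1 the formal negative charge, and the molecule is neutral overall. The alkene `[CH2:8]=[CH:7]C(=O)OC` is methyl acrylate, and its double bond joins C7 to C8.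

What does each reacting atom bear? C2 carries a methyl group and an isopropyl group, and it has no hydrogen. S3 is bonded only to C2 and O1, and O1 only to S3. C7 carries one hydrogen and the ester group, whose carbonyl carbon is bonded directly to C7. The methoxy group of the ester lies one atom beyond that carbon. C8 is a methylene end, with two hydrogens and no other group.

Which bonds change? Two bonds form. C2-C8 forms between the alkyl-bearing carbon of the sulfine and the methylene end of the alkene. O1-C7 forms between the sulfine oxygen and the carbon that bears the ester group. C2-S3 drops to a single bond, and C8-C7 drops to a single bond. S3-O1 is drawn as a single bond on both sides of the arrow.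

What does the product look like? The product `COC(=O)[C@H:7]1[CH2:8][C@:2](C)(C(C)C)[S:3][O:1]1` is a saturated five-membered ring, read round as C7, O1, S3, C2, C8 and back to C7. Sulfur and oxygen are neighbours in it, and both are now free of formal charge. C2 holds its methyl and isopropyl groups beside S3 and C8. C7 holds its ester group and its hydrogen beside O1 and C8. C8 is the methylene link between these two substituted carbons, and both of them are stereocentres as drawn.

The transition state has the exo shape, with the ester carbonyl group s-cis to the reacting C7-C8 double bond.

How far a bond has come means the share that it has made of its change in Wiberg bond order between the path's two ends; energies are electronic, at B3LYP-D3(BJ)/def2-SVP, in the gas phase, counted from the complex of the two partners. The barrier comes to 19.3 kcal/mol, the reaction energy to -24.2 kcal/mol. The saddle point in numbers: C2-C8 2.12 Å (bond order 0.45) and O1-C7 2.21 Å (bond order 0.31).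

39%: so far, on the mean, the two forming bonds have come at the saddle point; over 299 steps of the class, computed alike, the median is 37%, and the middle eight tenths run from 33% to 39%: this step lies at the upper edge of that span, within a point of its end. Up to a reaction energy of -30.6 kcal/mol, their median, these steps make up the more downhill half, with saddle points at a median of 36%; the other half at 38%: in this class the bonds have come less far at the saddle points of the more downhill steps; this step is of the less downhill half. Three classes, computed alike and ordered by their median reaction energies, each with that median and, behind it, the median of how far the bonds have come at its saddle points: 205 steps of the kind a 1,3-dipolar cycloaddition of a nitrile sulfide to an alkyne: -75.4 kcal/mol, 18%; this step's own class, 299 steps: -30.6 kcal/mol, 37%; 382 steps of the kind an azide-tetrazole ring closure: +0.9 kcal/mol, 36%. Eight of ten or more of the steps of this step's class keep within 4 points of its median; allow for as much on a next step of the class; less far the more downhill that next step is. Oxidised sulfur needs a larger basis than def2-SVP. With the geometries unchanged, a better level, ωB97M-V/def2-TZVP, gives this step a barrier of 27.5 kcal/mol and a reaction energy of -20.4 kcal/mol. At ωB97M-V/def2-TZVP the median reaction energy for this step's class would be about -27 kcal/mol in place of -30.6 kcal/mol. At ωB97M-V/def2-TZVP the median reaction energy for the 1,3-dipolar cycloaddition of a nitrile sulfide to an alkyne would be about -83 kcal/mol in place of -75.4 kcal/mol. At ωB97M-V/def2-TZVP the median reaction energy for the azide-tetrazole ring closure would be about -5 kcal/mol in place of +0.9 kcal/mol, so over half of the steps counted for it are downhill, not uphill.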